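`C[C@H:7]1[CH:1]=[C:4](C(=O)C(F)(F)F)[CH2:9][S:3]1(=O)=O`

A methyl group and one hydrogen sit on C7, a trifluoroacetyl group sits on C4, and two oxygens sit on S3 in the step as drawn: `C[C@H:7]1[CH:1]=[C:4](C(=O)C(F)(F)F)[CH2:9][S:3]1(=O)=O>>C/[CH:7]=[CH:1]/[C:4](C(=O)C(F)(F)F)=[CH2:9].O=[S:3]=O`. As drawn, from left to right, this step is a cheletropic loss of sulfur dioxide from a 3-sulfolene to a diene.

The left side is one molecule, `C[C@H:7]1[CH:1]=[C:4](C(=O)C(F)(F)F)[CH2:9][S:3]1(=O)=O`, with a five-membered ring. In this molecule S3 is bonded to C7 and to C9, C9 is a methylene carbon, and C1 carries one hydrogen and is joined to C4 by a double bond. C7 is a stereocentre as drawn. The right side is two molecules: the open-chain diene `[CH2:9]=[C:4](/[CH:1]=[CH:7]/C)C(=O)C(F)(F)F` and sulfur dioxide, `O=[S:3]=O`, which holds S3. C7-S3 breaks, and C9-S3 breaks in the same step, leaving S3 bonded to its two oxygens alone. No atoms that were apart on the left side are joined on the right. C7-C1 rises to a double bond, C4-C9 rises to a double bond, and C1-C4 drops to a single bond. C9 becomes the methylene end of the diene, and the carbon chain runs from C9 through C4 and C1 to C7 and on to the methyl group. The methyl group and C4 are drawn trans across C7-C1, and C7 is a stereocentre no longer.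

A single level serves throughout, B3LYP-D3(BJ)/def2-SVP in the gas phase, for geometries and harmonic frequencies too; the class is one in which one molecule becomes two; the two reaction energies told here are taken between the separate, relaxed molecules of the two sides, as the product side's energy less the reactant side's; 298.15 K, every species an ideal gas at 1 atm. The electronic reaction energy of this step, 10.5 kcal/mol, becomes -6.6 kcal/mol in free energy: the correction amounts to -17.1 kcal/mol. The entropy term alone comes to -14.6 kcal/mol: two molecules move and turn freely where one did, and what was vibration is now free motion; the rest of the correction, -2.5 kcal/mol, is zero-point energy and thermal enthalpy. Over 8,144 computed steps of every class in which one molecule becomes two (up to 24 non-hydrogen atoms), the median of the corrections is -15.1 kcal/mol and four in five fall between -17.1 kcal/mol and -13.3 kcal/mol; without a class to go by, the estimate is the electronic reaction energy less 15.1 kcal/mol, give or take 2.0 kcal/mol. That margin comes from the steps counted, most of which lose a small molecule, and does not hold for every class: many steps that split a molecule take off about 18 kcal/mol. In this one class 493 steps are counted: median correction -16.5 kcal/mol, four fifths of them between -17.4 kcal/mol and -15.9 kcal/mol; this step's own correction lies inside that range. To estimate the reaction energy in free energy of a further step of this class, take 16.5 kcal/mol off its electronic reaction energy and allow 0.9 kcal/mol (how far that range reaches from its median); neither margin says how accurate a reaction energy is at this level: each measures the spread of the correction. For this step the count of molecules alone leads to -4.6 kcal/mol, the calculation to -6.6 kcal/mol: a gap of 2.0 kcal/mol, inside the count's margin of 2.0 kcal/mol. By the class's rule the estimate is 10.5 kcal/mol less 16.5 kcal/mol, or -6.0 kcal/mol: a gap of 0.6 kcal/mol to the computed -6.6 kcal/mol, inside that rule's margin of 0.9 kcal/mol; on this step the class's rule is the closer of the two. With the geometries unchanged, a better level, ωB97M-V/def2-TZVP, gives this step an electronic reaction energy of +18.8 kcal/mol.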